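Ring of four reacting atoms at the saddle point, in `N[CH:2]=[CH2:7].O=[CH:3][CH2:9]O>>N[CH:2]([CH2:7][CH:3]=O)[CH2:9]O`: C2, C7, C3 and C9. The steps classed with this one are steps that start from two molecules, taken from a public data set and computed anew; they share one pattern of bonds with it: two carbon-carbon bonds form, a carbon-carbon bond breaks and a carbon-carbon double bond becomes a single bond. Of a structure only the changing bonds, and which of them have an atom in common, decide on membership; 10 non-hydrogen atoms is the largest member's size. One molecule is ethenamine: C2 and C7 share the double bond, C2 carries the amino group and one hydrogen, and C7 is a methylene end with two hydrogens. The other is glycolaldehyde: C3 is the aldehyde carbon, with its doubly bonded oxygen and one hydrogen, and C9 is a methylene carbon carrying the hydroxyl group, joined to C3 by a single bond. C9-C3 breaks, parting the aldehyde carbon from the hydroxyl-bearing carbon. C2-C9 forms, joining the amine-bearing carbon to that hydroxyl-bearing methylene. C7-C3 forms, joining the methylene end to the aldehyde carbon. C2-C7 drops to a single bond. New in the product is a branch point: C2 now bears the amino group, one hydrogen and the hydroxymethyl arm through C9, and C7 now bears the aldehyde carbon C3. The two barriers told here count from the separated molecules; in this class two molecules meet at the saddle point; all at B3LYP-D3(BJ)/def2-SVP in the gas phase, the geometries and harmonic frequencies too. The energy that vibrations keep at absolute zero, the zero-point energy, differs between starting point and saddle point: that difference is added to the electronic barrier. This step has an electronic barrier of 40.8 kcal/mol; with zero-point energy it stands at 42.6 kcal/mol: a correction of +1.8 kcal/mol. In the 186 steps counted for this class the median correction is +0.9 kcal/mol, four in five from +0.1 kcal/mol to +1.5 kcal/mol; this step's correction lies over that range. The rule to carry over: electronic barrier plus 0.9 kcal/mol gives the barrier with zero-point energy, within 0.8 kcal/mol for at least four in five counted steps. Checked on this step itself: 41.7 kcal/mol from the rule, 42.6 kcal/mol from the calculation, a distance of 0.9 kcal/mol, outside the margin.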